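The diene `[CH2:6]=[CH:3][C:8](=[CH2:2])C` has a methyl group on C8, next to the methylene end C2, and its other methylene end, C6, is attached to C3. The aldehyde `COC(=O)C[CH:7]=[O:4]` has its carbonyl carbon C7 joined to a methylene, and that methylene carries the ester group. The full step, with labels, is `C[C:8]([CH:3]=[CH2:6])=[CH2:2].COC(=O)C[CH:7]=[O:4]>>COC(=O)C[C@@H:7]1[CH2:6][CH:3]=[C:8](C)[CH2:2][O:4]1`.

As drawn, from left to right, this step is a hetero-Diels-Alder reaction of a diene with a heterodienophile.

C6-C7 and C2-O4 are the new bonds, and a six-membered ring closes. C3-C8 rises to a double bond, while C6-C3, C8-C2 and C7-O4 each drop to a single bond.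

The forecaster reasoned that the ester group could not conjugate with the carbonyl group across that methylene. It expected only weak activation of the aldehyde. With no Lewis acid and no polar medium, the carbonyl pi bond should be a poor partner for the diene. The barrier should then lie clearly over that of a comparable all-carbon case. The forecaster reasoned that trading one carbon-carbon pi bond and one carbon-oxygen pi bond for two new sigma bonds would be a downhill change. It argued that the strong carbonyl pi bond would make the gain smaller than in the all-carbon case. The methyl group on the new double bond should add some stabilization.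

For what follows, energies are given in electronic energy at ωB97M-V/def2-TZVP//B3LYP-D3(BJ)/def2-SVP in the gas phase and a barrier is counted from the separated molecules, unless something else is named. The calculation gives the step a 24.7 kcal/mol barrier at ωB97M-V/def2-TZVP//B3LYP-D3(BJ)/def2-SVP in the gas phase, in electronic energy, above the separated molecules. The blind forecast of 27.0 kcal/mol for the barrier in electronic energy above the separated molecules at ωB97M-V/def2-TZVP//B3LYP-D3(BJ)/def2-SVP in the gas phase lies 2.3 kcal/mol over the calculated value.

That figure is the bare electronic energy, and a chemist planning a reaction will want to know what happens to it as other terms come in. Zero-point energy is the vibrational energy a molecule keeps even in its lowest state. Counting it gives a 26.7 kcal/mol barrier at ωB97M-V/def2-TZVP//B3LYP-D3(BJ)/def2-SVP in the gas phase, in electronic energy with zero-point energy, above the separated molecules. Enthalpy comes next, with a 25.9 kcal/mol barrier at ωB97M-V/def2-TZVP//B3LYP-D3(BJ)/def2-SVP in the gas phase, in enthalpy, above the separated molecules. Moving to free energy brings a 39.6 kcal/mol barrier at ωB97M-V/def2-TZVP//B3LYP-D3(BJ)/def2-SVP in the gas phase, in free energy (harmonic, 1 atm), above the separated molecules. The low-mode treatment brings a 40.5 kcal/mol barrier at ωB97M-V/def2-TZVP//B3LYP-D3(BJ)/def2-SVP in the gas phase, in free energy (low modes after Grimme, 1 atm), above the separated molecules. Changing the standard state gives a 37.7 kcal/mol barrier at ωB97M-V/def2-TZVP//B3LYP-D3(BJ)/def2-SVP in the gas phase, in free energy (harmonic, 1 M), above the separated molecules. The same change with the low-mode treatment gives a 38.6 kcal/mol barrier at ωB97M-V/def2-TZVP//B3LYP-D3(BJ)/def2-SVP in the gas phase, in free energy (low modes after Grimme, 1 M), above the separated molecules.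

Now the same structures at other levels. On the geometries optimised at B3LYP-D3(BJ)/def2-SVP, the saddle point's and those of the minima on both sides, the barrier in electronic energy above the separated molecules in the gas phase comes to 18.5 kcal/mol at B3LYP-D3(BJ)/def2-SVP, 23.3 kcal/mol at M06-2X/6-311+G(d,p), 20.7 kcal/mol at M06-2X/6-31G(d), 22.2 kcal/mol at ωB97X-D/def2-SVP and 24.7 kcal/mol at ωB97M-V/def2-TZVP. Set against the level of the geometries, in electronic energy in the gas phase, the change from B3LYP-D3(BJ)/def2-SVP to M06-2X/6-31G(d)//B3LYP-D3(BJ)/def2-SVP raises the barrier, counted from the separated molecules, by 2.2 kcal/mol. Next, in electronic energy in the gas phase, the change from B3LYP-D3(BJ)/def2-SVP to ωB97X-D/def2-SVP//B3LYP-D3(BJ)/def2-SVP raises the barrier, counted from the separated molecules, by 3.7 kcal/mol. Then, in electronic energy in the gas phase, the change from B3LYP-D3(BJ)/def2-SVP to M06-2X/6-311+G(d,p)//B3LYP-D3(BJ)/def2-SVP raises the barrier, counted from the separated molecules, by 4.8 kcal/mol.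

Last comes where the step leads. The step has a -29.0 kcal/mol reaction energy at ωB97M-V/def2-TZVP//B3LYP-D3(BJ)/def2-SVP in the gas phase, in electronic energy, between the separate, relaxed molecules of the two sides. The blind forecast of -19.0 kcal/mol for the reaction energy in electronic energy between the separate, relaxed molecules of the two sides at ωB97M-V/def2-TZVP//B3LYP-D3(BJ)/def2-SVP in the gas phase lies 10.0 kcal/mol over the calculated value. The path shows a -25.0 kcal/mol reaction energy at ωB97M-V/def2-TZVP//B3LYP-D3(BJ)/def2-SVP in the gas phase, in electronic energy, between the minima at the two ends of the path. The calculation adds a -22.9 kcal/mol reaction energy at B3LYP-D3(BJ)/def2-SVP in the gas phase, in electronic energy, between the minima at the two ends of the path.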